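`COC/[CH:4]=[S+:5]/[O-:3].CC(=O)[C:7]#[CH:1]`

Five atoms make up the ring in which the bonds change at the saddle point, C4, S5, O3, C7 and C1, and the step that brings them together is `COC/[CH:4]=[S+:5]/[O-:3].CC(=O)[C:7]#[CH:1]>>COC[C@H:4]1[S:5][O:3][C:7](C(C)=O)=[CH:1]1`. The step drawn here, read from left to right, is a 1,3-dipolar cycloaddition of a sulfine (a thiocarbonyl oxide) to an alkyne.

In the first molecule, C4 carries a methoxymethyl group and a hydrogen and is double-bonded to S5. S5 bears the formal positive charge, and O3, attached to S5, bears the formal negative charge. In the second molecule, C7 carries an acetyl group and is triple-bonded to C1, the terminal carbon with its hydrogen. Reading across to the right side, two new bonds appear: C4-C1 forms and O3-C7 forms. C4-S5 drops to a single bond, and C1-C7 drops to a double bond. The methoxymethyl group stays on C4 and the acetyl group stays on C7.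

The drawn structures end there, and the open matters are numerical. How high is the barrier to this step? What reaction energy separates its two sides? And how far apart do these values stand when the same structures are taken to other levels?

The saddle point and the minima on both sides were optimised at B3LYP-D3(BJ)/def2-SVP, and every other level named here is a single point on those geometries. For the energies, the level is B3LYP-D3(BJ)/def2-SVP in the gas phase and the energies are given in electronic energy, unless something else is named; a barrier is counted from the separated molecules. For the step as drawn, the calculation finds a barrier in electronic energy above the separated molecules at B3LYP-D3(BJ)/def2-SVP in the gas phase that comes to 5.8 kcal/mol. From left to right the step carries a reaction energy in electronic energy between the separate, relaxed molecules of the two sides at B3LYP-D3(BJ)/def2-SVP in the gas phase that comes to -72.0 kcal/mol.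

The single points begin with the two levels that share the basis set of the optimisation. On the same structures, the step shows a barrier in electronic energy above the separated molecules at B3LYP/def2-SVP//B3LYP-D3(BJ)/def2-SVP in the gas phase that comes to 12.6 kcal/mol. Its two sides are separated by a reaction energy in electronic energy between the separate, relaxed molecules of the two sides at B3LYP/def2-SVP//B3LYP-D3(BJ)/def2-SVP in the gas phase that comes to -66.4 kcal/mol. How far does that barrier stand from the one at the optimisation level? Set against B3LYP-D3(BJ)/def2-SVP, B3LYP/def2-SVP//B3LYP-D3(BJ)/def2-SVP raises the barrier, counted from the separated molecules, by 6.9 kcal/mol, both in electronic energy in the gas phase.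

The second of these levels brings in another functional. The calculation here returns a barrier in electronic energy above the separated molecules at ωB97X-D/def2-SVP//B3LYP-D3(BJ)/def2-SVP in the gas phase that comes to 11.4 kcal/mol. For the two sides it returns a reaction energy in electronic energy between the separate, relaxed molecules of the two sides at ωB97X-D/def2-SVP//B3LYP-D3(BJ)/def2-SVP in the gas phase that comes to -76.1 kcal/mol. The shift on the barrier is then a matter of one clause: set against B3LYP-D3(BJ)/def2-SVP, ωB97X-D/def2-SVP//B3LYP-D3(BJ)/def2-SVP raises the barrier, counted from the separated molecules, by 5.6 kcal/mol, both in electronic energy in the gas phase.

The remaining level differs from the optimisation level in both functional and basis set. On these structures the step comes out with a barrier in electronic energy above the separated molecules at ωB97M-V/def2-TZVP//B3LYP-D3(BJ)/def2-SVP in the gas phase that comes to 17.3 kcal/mol. Its two sides stand apart by a reaction energy in electronic energy between the separate, relaxed molecules of the two sides at ωB97M-V/def2-TZVP//B3LYP-D3(BJ)/def2-SVP in the gas phase that comes to -58.3 kcal/mol. What is the shift on the barrier in this last case? Set against B3LYP-D3(BJ)/def2-SVP, ωB97M-V/def2-TZVP//B3LYP-D3(BJ)/def2-SVP raises the barrier, counted from the separated molecules, by 11.5 kcal/mol, both in electronic energy in the gas phase.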